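In `N#C[C:10]#[N+:5][N-:1][C:8]1=[C:3]([CH3:7])CCC1>>N#C/[CH:10]=[N:5]/[N:1]=[C:8]1/CCC[C:3]1=[CH2:7]`, a methyl group, C7 with H7 among its three hydrogens, stands on the ring carbon C3, and a cyano group stands on C10, the far end of the chain N1, N5, C10. As drawn, from left to right, this step is a [1,6] shift of hydrogen from a methyl group, cis to the dipole on the far carbon of the vinyl group, to the nitrile carbon of an N-vinyl nitrile imine, giving an azine. This shift is one of two rival steps of this nitrile imine, and this calculation does not show it to beat the other, ring closure to a 4H-pyrazole. The reactant is one neutral molecule built on a five-membered carbon ring that holds one double bond. That double bond is C3-C8, and C8 carries the nitrogen N1. Two formal charges stand in the chain: minus on N1, plus on N5. N5 and C10 are joined by a triple bond, and C10 bears no hydrogen. The product is one molecule as well, an azine, and it carries no formal charge. Its carbon C7 is a methylene end with two hydrogens, and its carbon C10 bears the former H7 and the cyano group. On the product side the new bond is H7-C10. The bond that is gone is H7-C7. C7-C3 rises to a double bond, which lies outside the ring. C8-N1 rises to a double bond. C3-C8 drops to a single bond. N5-C10, triple on the reactant side, is drawn double on the product side. Everything here is at B3LYP-D3(BJ)/def2-SVP in the gas phase, the geometries and harmonic frequencies too; both reaction energies are differences between the reactant and the product, each at its lowest located minimum, product side less reactant side; in this class one molecule becomes another; each species counts as an ideal gas at 1 atm, 298.15 K; what is called the entropy term is minus the temperature times the change of entropy: plus where entropy is lost, minus where it is gained. This step's reaction energy is -18.4 kcal/mol in electronic energy and -17.6 kcal/mol in free energy: a correction of +0.8 kcal/mol. The entropy term alone comes to +1.2 kcal/mol: as many molecules leave as entered, and what changes is mostly vibration; the rest of the correction, -0.4 kcal/mol, is zero-point energy and thermal enthalpy. Across all classes, over 17,607 computed steps in which one molecule becomes another (none larger than 26 non-hydrogen atoms), the corrections have their median at +0.1 kcal/mol; -1.6 kcal/mol to +3.1 kcal/mol holds four in five; for any such step of a class not counted here the rule by the count of molecules lets the electronic reaction energy stand as the estimate; margin 3.0 kcal/mol. For the 99 steps counted in this class alone the correction has a median of +1.4 kcal/mol and spans +0.6 kcal/mol to +2.5 kcal/mol in four cases of five; this step's own correction lies inside that range. With the class known, add 1.4 kcal/mol to a further step's electronic reaction energy to get the one in free energy, with a margin of 1.1 kcal/mol (how far that range reaches from its median: at least four in five of the counted steps stay within that margin); the two margins come from how far the corrections scatter; the error of the level itself is in neither; this class's margin exceeds half of its median correction (1.1 kcal/mol against 1.4 kcal/mol): four in five counted steps are corrected the same way, by anything from +0.6 kcal/mol to +2.5 kcal/mol, so the class's rule gives the sign rather than the amount. This step by the count of molecules: -18.4 kcal/mol unchanged, against -17.6 kcal/mol from the calculation, a gap of 0.8 kcal/mol, inside the count's margin of 3.0 kcal/mol. With the class known, -18.4 kcal/mol plus 1.4 kcal/mol comes to -17.0 kcal/mol, which leaves 0.6 kcal/mol to the computed -17.6 kcal/mol, inside the class's margin of 1.1 kcal/mol; here the class's rule comes nearer. On the same geometries the more reliable ωB97M-V/def2-TZVP gives this step an electronic reaction energy of -29.6 kcal/mol.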